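Exam question: in the reaction `Clc1ccccc1[CH2:8]/[CH:6]=[CH:4]\[CH:3]=[CH2:1]>>Clc1ccccc1/[CH:8]=[CH:6]\[CH:4]=[CH:3]/[CH3:1]`, which bonds change, and how high is the barrier?

The answer starts at C8, a methylene carbon that carries H8 and one further hydrogen. On one side C8 is bonded to a benzene ring, and the chlorine stands on the ring carbon next to the one that holds C8. On the other side C8 is bonded to C6, which opens a chain of four carbons: C6 and C4 share a double bond, C4 and C3 a single bond, C3 and C1 a double bond. C1 is the end of that chain, a methylene carbon with nothing on it but its two hydrogens. C6, C4 and C3 each carry one hydrogen. As drawn, C8 and C3 stand cis across the double bond between C6 and C4.

The product keeps the carbon chain C8, C6, C4, C3, C1 and the ring with its chlorine. What differs is the place of H8: C1 holds it in the product, as a methyl carbon, and C8 has one hydrogen left. One bond breaks and one forms: H8-C8 breaks and H8-C1 forms. The double bonds shift along the chain as well: C8-C6 rises to a double bond and C4-C3 rises to a double bond, while C6-C4 drops to a single bond and C3-C1 drops to a single bond. H8 thus travels from one end of the five-carbon chain to the other end. In the product the ring stands directly on the diene, at C8, and the methyl group at C1 closes the other end of the chain. Both double bonds of the product are drawn cis: the ring and C4 across the one between C8 and C6, C6 and C1 across the one between C4 and C3.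

What remains is the height of the barrier on the way from the reactant to this product.

Energies are electronic, at B3LYP-D3(BJ)/def2-SVP; the barrier is counted from the minimum at the reactant end of the path; each number in a solvent rests on single points at the gas-phase geometries and is set against the gas phase; 0.5 kcal/mol or less counts as about the same.

For the passage of H8 from C8 to C1 the calculation finds a barrier of 30.9 kcal/mol in the gas phase.

The conductor-like model raises the barrier by 0.1 kcal/mol in acetonitrile and raises it by 0.1 kcal/mol in toluene: both count as about the same as in the gas phase.

SMD raises the barrier by 0.1 kcal/mol in acetonitrile and leaves it unchanged to the tenth of a kcal/mol in toluene: both count as about the same as in the gas phase.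

For each solvent the two continuum models, the conductor-like one and SMD, give barriers within 0.5 kcal/mol of each other.

The charges are IAO charges.

The named atoms are the migrating hydrogen H8 and the chain carbons C8, C6, C4, C3 and C1, at which H8-C8 breaks, H8-C1 forms, C8-C6 and C4-C3 rise to double bonds, and C6-C4 and C3-C1 drop to single bonds.

At the transition state the named atoms bear about as much charge, signs aside, as at the reactant end of the path.

In every 100 steps computed alike whose named atoms bear about as much charge, signs aside, at the transition state, acetonitrile in the conductor-like model lowers the barrier in 51, raises it in 16 and leaves it about the same in 33: this step belongs to the 33 with about the same barrier; in SMD acetonitrile leaves this step's barrier about the same.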